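Question: what happens when `C=C/C=C/C(F)(F)F` and `O=CCc1cccnc1` close a ring with each other, and how high is the barrier on each of the four ways of doing so?

Read the structures to begin with. In `FC(F)(F)/[CH:1]=[CH:5]/[CH:2]=[CH2:6]` the trifluoromethyl group sits on C1, one end of the four-carbon chain; the other end, C6, is a bare methylene end, and C5 and C2 lie between them. In `c1cncc(C[CH:8]=[O:9])c1` the carbonyl carbon C8 carries the pyridylmethyl arm, while O9 carries no group.

The fork lies in which end of the chain meets which end of the carbonyl. The ortho pairing is drawn in `FC(F)(F)/[CH:1]=[CH:5]/[CH:2]=[CH2:6].c1cncc(C[CH:8]=[O:9])c1>>FC(F)(F)[C@@H:1]1[CH:5]=[CH:2][CH2:6][O:9][C@H:8]1Cc1cccnc1`: C1-C8 forms and C6-O9 forms. The meta pairing is drawn in `FC(F)(F)/[CH:1]=[CH:5]/[CH:2]=[CH2:6].c1cncc(C[CH:8]=[O:9])c1>>FC(F)(F)[C@H:1]1[CH:5]=[CH:2][CH2:6][C@@H:8](Cc2cccnc2)[O:9]1`: C6-C8 forms and C1-O9 forms. Each pairing has an exo and an endo path, which makes four names: exo ortho, endo ortho, endo meta and exo meta. On every path the reacting atoms form a ring of six atoms at the transition state. In all four, C5-C2 rises to a double bond, C1-C5 drops to a single bond, C2-C6 drops to a single bond and C8-O9 drops to a single bond.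

The forecaster reasoned that the trifluoromethyl group would drain C1 and make it the natural partner of O9, a premise that is probably mistaken, since such a group usually makes the far end, here C6, the more electrophilic one. It expected C6 to be the most available carbon for the new carbon-carbon bond. The forecaster thought that the ortho pairing would place the arm and the trifluoromethyl group on adjacent ring atoms and would force O9 onto the carbon that, on that same premise, least wanted it. The forecaster expected that both meta paths would lie below both ortho paths. The forecaster reasoned that the saturated arm would give the endo approach nothing electronically, so exo should lie below endo in each pair.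

The level is ωB97M-V/def2-TZVP//B3LYP-D3(BJ)/def2-SVP in the gas phase, the energies are given in electronic energy and a barrier is counted from the separated molecules, unless something else is named. Concerning the sequence of the four barriers, the blind forecast that the barriers would rise in the order the exo meta path, the endo meta path, the exo ortho path and the endo ortho path does not hold: in rising order of the barrier in electronic energy above the separated molecules at ωB97M-V/def2-TZVP//B3LYP-D3(BJ)/def2-SVP in the gas phase: the endo ortho path, 22.4 kcal/mol; the exo ortho path, 24.3 kcal/mol, and the endo meta path, 24.4 kcal/mol, and the exo meta path, 25.3 kcal/mol, about the same.

The endo ortho path is favoured over the exo ortho path, of the paths computed: the barrier in electronic energy above the separated molecules at ωB97M-V/def2-TZVP//B3LYP-D3(BJ)/def2-SVP in the gas phase of the exo ortho path lies 1.9 kcal/mol above that of the endo ortho path. Across the two pairings, the barrier in electronic energy above the separated molecules at ωB97M-V/def2-TZVP//B3LYP-D3(BJ)/def2-SVP in the gas phase of the endo ortho path lies 2.0 kcal/mol below that of the endo meta path. The series spans a range of 2.9 kcal/mol between the lowest and the highest value of the barrier in electronic energy above the separated molecules at ωB97M-V/def2-TZVP//B3LYP-D3(BJ)/def2-SVP in the gas phase in the series.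

Now the transition states themselves. For these structures, bond orders are Wiberg bond orders in the IAO basis and charges are IAO charges, at B3LYP-D3(BJ)/def2-SVP. The transition state is central in all four paths.

Take the ortho pairing, where C1 meets C8. The two forming bonds have made 42% of their change in bond order on average at the transition state of the exo ortho path, with a synchronicity of 0.96 at the transition state of the exo ortho path. The chain ends carry -0.23 e on C1 at the transition state of the exo ortho path and -0.10 e on C6. For its endo partner, the two forming bonds have made 43% of their change in bond order on average at the transition state of the endo ortho path, with a synchronicity of 0.91 at the transition state of the endo ortho path. Here the chain ends carry -0.22 e on C1 at the transition state of the endo ortho path and -0.11 e on C6.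

Then the meta pairing, where C1 meets O9. The two forming bonds have made 43% of their change in bond order on average at the transition state of the endo meta path, with a synchronicity of 0.81 at the transition state of the endo meta path. The chain ends carry -0.28 e on C6 at the transition state of the endo meta path and -0.05 e on C1. For its exo partner, the two forming bonds have made 42% of their change in bond order on average at the transition state of the exo meta path, with a synchronicity of 0.87 at the transition state of the exo meta path. Here the chain ends carry -0.29 e on C6 at the transition state of the exo meta path and -0.04 e on C1.

Each path ends in a ring of six atoms that holds O9 and the C5-C2 double bond. For these products, in rising order of the reaction energy in electronic energy between the separate, relaxed molecules of the two sides at ωB97M-V/def2-TZVP//B3LYP-D3(BJ)/def2-SVP in the gas phase: the exo meta path, -29.7 kcal/mol, and the endo meta path, -29.6 kcal/mol, and the exo ortho path, -29.4 kcal/mol, about the same; the endo ortho path, -28.2 kcal/mol.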